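At the reactant end of the path, before any bond has started to change, there are two molecules to look at: a pyrone carrying a trimethylsilyl group, and bromoacetylene. With the reacting atoms labelled, the step is `C[Si](C)(C)[c:7]1[cH:4][cH:6]oc(=O)[cH:9]1.Br[C:3]#[CH:8]>>C[Si](C)(C)[C:7]1=[CH:4][C@H:6]2OC(=O)[C@@H:9]1[C:3](Br)=[CH:8]2`. The step drawn here, read from left to right, is a Diels-Alder reaction of a 2-pyrone with an alkyne.

Take the pyrone. It is a six-membered ring of five carbons and one oxygen, with the carbonyl carbon beside that ring oxygen. Going round from the ring oxygen the other way, the ring runs C6, C4, C7, C9 and back to the carbonyl carbon. As drawn it holds two carbon-carbon double bonds, C4-C6 and C9-C7, joined by the single bond C7-C4. This stretch of four carbons is the part that reacts, and its two ends are C9 and C6. C9 carries a hydrogen and stands next to the carbonyl carbon of the ring ester. C6 also carries a hydrogen, and it bears the ring oxygen. The trimethylsilyl group sits on C7, an inner atom of the stretch and the direct neighbour of C9. C4, the other inner atom, carries a hydrogen.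

Bromoacetylene brings the carbon-carbon triple bond C3-C8. C3 carries the bromine and C8 carries a hydrogen.

Now the changes, atom by atom. Two bonds form. C9-C3 joins the bromine-bearing alkyne carbon to the ring carbon next to the carbonyl, and C6-C8 joins the hydrogen-bearing alkyne carbon to the ring carbon that bears the oxygen. C3-C8 drops from a triple to a double bond, and the bromine stays on C3, now attached to C9. In the pyrone ring, C9-C7 drops to a single bond, C4-C6 drops to a single bond, and C7-C4 rises to a double bond. The trimethylsilyl group stays on C7, which is now one end of that double bond. C6 and C9 each end up with four single bonds, and they are the bridgeheads of the product. Three two-atom bridges link them: C4 with C7, C8 with C3, and the ring oxygen with the carbonyl carbon. The ester group stays in place as the third of these bridges in the product, `C[Si](C)(C)C1=C[C@@H]2C=C(Br)[C@H]1C(=O)O2`.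

Energies are electronic, at B3LYP-D3(BJ)/def2-SVP in the gas phase, counted from the complex of the two partners; how far a bond has come means the share made of its change in Wiberg bond order between the path's two ends. 23.0 kcal/mol up to the saddle point, -40.8 kcal/mol from end to end of the path. The saddle point in numbers: C9-C3 2.30 Å (bond order 0.29) and C6-C8 2.25 Å (bond order 0.31). 30%: so far, on the mean, the two forming bonds have come at the saddle point; over 157 steps of the class, computed alike, the median is 33%, and the middle eight tenths run from 31% to 35%: this step lies at the lower edge of that span, within a point of its end. These steps split at their median reaction energy, -31.9 kcal/mol: the more downhill half has its saddle points at a median of 32%, the other half at 34%: in this class the bonds have come less far at the saddle points of the more downhill steps; this step is of the more downhill half. Taken class by class, 154 classes computed alike: the classes' saddle points lie at a median of 26% in the third with the most downhill median reaction energies (-108.0 kcal/mol to -35.0 kcal/mol), 39% in the middle third, 51% in the third at the uphill end (-10.0 kcal/mol to +38.3 kcal/mol); this step's class, at -31.9 kcal/mol, belongs to the middle third; for related steps textbooks know this direction, the more downhill the earlier the saddle point, as the Hammond postulate. On a next step of this step's class allow for 2 points to either side of the class's median: eight of ten or more of its steps lie within that; less far the more downhill that next step is.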